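In `CC(=O)Oc1cc[n:2]cc1.C[C:4](=[O:3])[O:5][OH:8]>>CC(=O)Oc1cc[n+:2]([O-:8])cc1.C[C:4]([OH:3])=[O:5]`, the bonds N2-O8 and H8-O3 have to be made, and the bonds O8-H8 and O8-O5 have to be broken.

The step drawn here, read from left to right, is an oxidation of a pyridine at nitrogen to its N-oxide by a peracid.

What is the molecule that receives the oxygen? It is `CC(=O)Oc1cc[n:2]cc1`, a six-membered aromatic ring with one nitrogen, N2. The ring carbon opposite N2 bears the oxygen of an acetate ester group. As drawn, N2 is bonded to two ring carbons, and it bears no hydrogen and no formal charge.

What is the oxidant? It is the peracid `C[C:4](=[O:3])[O:5][OH:8]`. Its chain runs from a methyl group to C4, then through O5 to O8, and ends at H8. C4 also carries O3 by a double bond, and O3 bears no hydrogen. O8 is bonded to O5 and H8 alone.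

Where do the two travelling atoms end up? O8 passes from O5 to N2, and H8 passes from O8 to O3.

What is new in the products? In the N-oxide `CC(=O)Oc1cc[n+:2]([O-:8])cc1`, N2 bears O8 and a formal positive charge, and O8 bears a formal negative charge. In the carboxylic acid `C[C:4](=[O:5])[OH:3]`, O3 bears the former H8. C4-O3 drops to a single bond, and O5-C4 rises to a double bond.

Electronic energies in the gas phase, barriers from the separated molecules; both levels on geometries from B3LYP-D3(BJ)/def2-SVP. This step's barrier is 15.2 kcal/mol at B3LYP/def2-SVP and 12.6 kcal/mol at B3LYP-D3(BJ)/def2-SVP: it moves by -2.6 kcal/mol. Over 58 steps of the class, computed alike, that change has a median of -2.9 kcal/mol; its middle eight tenths run from -5.2 kcal/mol to -2.7 kcal/mol: this step lies over the upper end of that span. To estimate the barrier at B3LYP-D3(BJ)/def2-SVP of a next step computed alike, take its barrier at B3LYP/def2-SVP, add the median of the class and keep 2.3 kcal/mol as allowance; eight of ten or more of the counted steps lay inside. Left as it stands, this step's 15.2 kcal/mol at B3LYP/def2-SVP lies 2.6 kcal/mol from its barrier at B3LYP-D3(BJ)/def2-SVP; once the median is added the distance is 0.3 kcal/mol (the sum: 12.3 kcal/mol): within the allowance; that allowance is the span's longer side from the median: a step can lie beyond the end nearer the median and within the allowance. This step is itself among the 58 steps counted.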